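In `COC(=O)O[C@@H:5](C)[C:6](=O)[N:7]=[N+:2]=[N-:3]>>COC(=O)O[C@@H:5](C)[N:7]=[C:6]=O.[N:2]#[N:3]` one bond has to be made, C5-N7, and two have to be broken, C5-C6 and N7-N2. The step drawn here, read from left to right, is a Curtius rearrangement. The reactant is an acyl azide: C6 is a carbonyl carbon, doubly bonded to its oxygen, and it stands between C5 and the azide chain of N7, N2 and N3. As drawn, N7 is joined to C6 by a single bond and to N2 by a double bond. N2 bears the formal positive charge, and the terminal N3, doubly bonded to N2, bears the formal negative charge. C5 is a stereocentre. Besides C6, it carries a hydrogen, a methyl group and the oxygen of a methyl carbonate group. That carbonate group stands unaltered on both sides of the arrow, and so do the hydrogen and the methyl group on C5. The bond changes all lie among C5, C6, N7, N2 and N3. The stereocentre is drawn with N7 in the position that C6 holds in the reactant. Two molecules stand on the right. One is an isocyanate: C5-N7 is the new bond, C6-N7 rises to a double bond, and C6 now bears two double bonds, one to N7 and one to its oxygen. The other is dinitrogen, in which N2 and N3 are joined by a triple bond. Neither product carries a formal charge.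

The geometries come from B3LYP-D3(BJ)/def2-SVP; the barriers, electronic energies in the gas phase, count from the reactant at its lowest located minimum. At B3LYP-D3(BJ)/def2-SVP this step's barrier is 37.5 kcal/mol, at B3LYP-D3(BJ)/def2-TZVP 31.6 kcal/mol: a move by -5.9 kcal/mol. Among the 203 steps of its class computed alike the median move is -5.7 kcal/mol; between -6.8 kcal/mol and -5.2 kcal/mol lie eight of ten: this step lies inside that span. Add the class's median to a barrier at B3LYP-D3(BJ)/def2-SVP: in eight of ten or more of these steps the sum lay within 1.1 kcal/mol of the barrier at B3LYP-D3(BJ)/def2-TZVP; on a next step of the class allow for as much. Held against this step: the sum, 31.8 kcal/mol, lies 0.2 kcal/mol from the barrier at B3LYP-D3(BJ)/def2-TZVP, 31.6 kcal/mol: inside the allowance.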